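How much does the barrier of this step differ when the same saddle point is taken to other levels of theory?

Let us start with the reaction as drawn: `c1coc([C:8]2=[CH:5][C@H:1]3O[C@@H:4]2[CH:7]=[CH:6]3)n1>>[CH:6]#[CH:7].c1coc(-[c:8]2[cH:4]o[cH:1][cH:5]2)n1`. C8 carries a five-membered ring of three carbons, one oxygen and one nitrogen, attached through the carbon that lies between the oxygen and the nitrogen. C8 is double-bonded to C5, which bears a hydrogen. C5 is joined to the bridgehead C1, and C8 to the bridgehead C4. C1 and C4 each bear a hydrogen and share the bridging oxygen. C6 and C7 each bear a hydrogen and form the other double bond, with C6 on C1 and C7 on C4.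

Two bonds break, C4-C7 and C1-C6. C6-C7 rises to a triple bond. In the five-membered ring of C1, C4, C5, C8 and the oxygen, C4-C8 and C5-C1 rise to double bonds, and C8-C5 drops to a single bond. As drawn, from left to right, this step is a retro-Diels-Alder loss of an alkyne from a 7-oxanorbornadiene to a furan.

The saddle point and the minima on both sides were optimised at B3LYP-D3(BJ)/def2-SVP, and every other level is a single point on those geometries. What follows is electronic energy at B3LYP-D3(BJ)/def2-SVP in the gas phase wherever nothing else is named, with each barrier counted from the reactant at its lowest located minimum. What does each other level do to the barrier, and by how much?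

Start with the level that keeps the functional of the geometry and swaps the basis set: in electronic energy in the gas phase, the change from B3LYP-D3(BJ)/def2-SVP to B3LYP-D3(BJ)/6-31G(d)//B3LYP-D3(BJ)/def2-SVP raises the barrier, counted from the reactant at its lowest located minimum, by 2.1 kcal/mol. The next level keeps that new basis set and changes the functional: in electronic energy in the gas phase, the change from B3LYP-D3(BJ)/def2-SVP to M06-2X/6-31G(d)//B3LYP-D3(BJ)/def2-SVP raises the barrier, counted from the reactant at its lowest located minimum, by 4.2 kcal/mol. Two levels remain, each with its own functional and its own basis set. For the first of them, in electronic energy in the gas phase, the change from B3LYP-D3(BJ)/def2-SVP to PBE0-D3(BJ)/def2-TZVP//B3LYP-D3(BJ)/def2-SVP raises the barrier, counted from the reactant at its lowest located minimum, by 4.5 kcal/mol. For the second, in electronic energy in the gas phase, the change from B3LYP-D3(BJ)/def2-SVP to ωB97X-D/6-311+G(d,p)//B3LYP-D3(BJ)/def2-SVP raises the barrier, counted from the reactant at its lowest located minimum, by 5.7 kcal/mol.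

The barriers themselves come next, starting from the geometry's own level. The barrier in electronic energy above the reactant at its lowest located minimum in the gas phase, always with the saddle point and the minima on both sides as optimised at B3LYP-D3(BJ)/def2-SVP, comes to 37.2 kcal/mol at B3LYP-D3(BJ)/def2-SVP, 39.3 kcal/mol at B3LYP-D3(BJ)/6-31G(d), 41.4 kcal/mol at M06-2X/6-31G(d), 41.7 kcal/mol at PBE0-D3(BJ)/def2-TZVP and 42.8 kcal/mol at ωB97X-D/6-311+G(d,p).

Now the reaction energies. The calculation has a 15.5 kcal/mol reaction energy in electronic energy between the separate, relaxed molecules of the two sides at B3LYP-D3(BJ)/def2-SVP in the gas phase. Then comes an 18.9 kcal/mol reaction energy in electronic energy between the separate, relaxed molecules of the two sides at B3LYP-D3(BJ)/6-31G(d)//B3LYP-D3(BJ)/def2-SVP in the gas phase, and next stands an 18.7 kcal/mol reaction energy in electronic energy between the separate, relaxed molecules of the two sides at M06-2X/6-31G(d)//B3LYP-D3(BJ)/def2-SVP in the gas phase. Last stand a 21.6 kcal/mol reaction energy in electronic energy between the separate, relaxed molecules of the two sides at PBE0-D3(BJ)/def2-TZVP//B3LYP-D3(BJ)/def2-SVP in the gas phase and a 16.7 kcal/mol reaction energy in electronic energy between the separate, relaxed molecules of the two sides at ωB97X-D/6-311+G(d,p)//B3LYP-D3(BJ)/def2-SVP in the gas phase.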